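Start with the bonds, and keep your eye on the labels in `CC(C)(C)[CH:5]=[N+:2]=[N-:7].c1cc([C:9]#[CH:8])co1>>CC(C)(C)[C@H:5]1[N:2]=[N:7][CH:8]=[C:9]1c1ccoc1`. C5-C9 and N7-C8 are the two that have to be made; neither exists on the left of the arrow. As drawn, no bond breaks outright. C5-N2 drops to a single bond. C9-C8 is triple on the left and double on the right.

The step drawn here, read from left to right, is a 1,3-dipolar cycloaddition of a diazo compound to an alkyne.

Now read the two partners atom by atom. In `CC(C)(C)[CH:5]=[N+:2]=[N-:7]` the chain runs from C5 through N2 to N7, with a formal positive charge on N2 and a formal negative charge on N7. C5 carries a hydrogen and the tert-butyl group. In `[CH:8]#[C:9]c1ccoc1` C9 carries the furan ring and C8 carries a hydrogen. You join C5 to C9 and N7 to C8, so the chain of three atoms and the pair of alkyne carbons close into one ring. Count round it in the drawn product and you pass five atoms: C5, N2, N7, C8 and C9. The drawn product has no formal charges left; C5 keeps its hydrogen and the tert-butyl group, and C9 keeps the furan ring.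

Before any number, a word on how to read them. For everything below, unless the sentence names something else, read every energy as electronic energy at B3LYP-D3(BJ)/def2-SVP in the gas phase and every barrier as measured from the complex of the two partners. For the bonds, bond orders are Wiberg bond orders in the IAO basis.

How do C5-C9 and N7-C8 stand on the climb? The point at 25% of the stretch of the path in which the bonds change has an electronic energy at B3LYP-D3(BJ)/def2-SVP in the gas phase of 17.0 kcal/mol above the complex of the two partners, with 2.42 Å for C5-C9 (bond order 0.19), 2.32 Å for N7-C8 (0.20).

Where does the transition state lie? The transition state lies at 34% of the stretch of the path in which the bonds change.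

How far have the two forming bonds come there? The two forming bonds have made 27% of their change in bond order at the transition state, on average: by that measure (under 40% early, over 60% late) it is early; where it lies on the way, in per cent of the stretch, is another measure.

How high is it? The calculation finds a barrier that comes to 17.9 kcal/mol above the complex of the two partners, in electronic energy at B3LYP-D3(BJ)/def2-SVP in the gas phase. Beside it stands a barrier that comes to 19.9 kcal/mol above the complex of the two partners, in electronic energy at ωB97M-V/def2-TZVP//B3LYP-D3(BJ)/def2-SVP in the gas phase.

The path has a single stage.

What do C5-C9 and N7-C8 look like once you are past the transition state? The point at 97% of the stretch of the path in which the bonds change has an electronic energy at B3LYP-D3(BJ)/def2-SVP in the gas phase of 36.7 kcal/mol below the complex of the two partners, with 1.61 Å for C5-C9 (bond order 0.96), 1.53 Å for N7-C8 (1.03).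

The path goes on beyond the point at 97% of that stretch: the energy there is still 13.8 kcal/mol above the minimum at the product end of the path. The step as a whole has a reaction energy of -50.5 kcal/mol between the minima at the two ends of the path, in electronic energy at B3LYP-D3(BJ)/def2-SVP in the gas phase.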